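Student: How far along its path does the saddle point lie when this chlorinated bicyclic compound loses ethene, and does this step go with the others of its class?

Tutor: Begin with the bonds to be made and broken, in the reaction as drawn: `N#C[C:5]1=[C:9](C#N)[C@H:4]2[CH2:11][CH2:7][C@@H:3]1[CH:2]=[C:1]2Cl>>N#C[c:5]1[c:9](C#N)[cH:4][c:1](Cl)[cH:2][cH:3]1.[CH2:11]=[CH2:7]`. Two bonds break, C4-C11 and C3-C7, and C7 and C11 leave as ethene, `C=C`. As drawn, from left to right, this step is a retro-Diels-Alder loss of an alkene from a bicyclooctadiene to an arene.

Now walk round the reactant, `N#C[C:9]1=[C:5](C#N)[C@H:3]2[CH:2]=[C:1](Cl)[C@@H:4]1[CH2:11][CH2:7]2`, patiently, atom by atom. C3 and C4 are the two bridgeheads, and three bridges of two carbons each run between them. One bridge is C5 and C9, joined by a double bond. A second is C2 and C1, also joined by a double bond. The third is C7 and C11, two methylene carbons joined by a single bond. Each pair of bridges closes a six-membered ring through C3 and C4.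

Next come the groups. C5 and C9 each bear a cyano group. C1 bears the chlorine, and C2 bears one hydrogen. C3 and C4 each carry one hydrogen as well, and C7 and C11 carry two hydrogens each.

Now look at the two breaking bonds from their ring ends. C4 stands between C9, with its cyano group, and C1, with its chlorine. C3 stands between C5, with its cyano group, and C2, with its hydrogen. The two ends differ as drawn: the chlorine sits next to C4, and C3 has a hydrogen-bearing carbon in that place.

Then turn to the products. C7-C11 rises to a double bond in ethene. What stays behind is `N#C[c:5]1[cH:3][cH:2][c:1](Cl)[cH:4][c:9]1C#N`, a benzene ring that runs C5, C9, C4, C1, C2, C3 and back to C5. Its two cyano groups stand on the neighbouring carbons C5 and C9, and its chlorine stands on C1. C4, C2 and C3 each keep their hydrogen. In that ring, C4-C9, C4-C1, C5-C3 and C3-C2 gain double-bond character, and C9-C5 and C2-C1, double in the reactant, become ring bonds of the arene.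

The question now is how far C4-C11 and C3-C7 have come at the saddle point, and where that stands beside the other steps of the class.

Energies are electronic, at B3LYP-D3(BJ)/def2-SVP in the gas phase, counted from the minimum at the reactant end of the path; how far a bond has come means the share made of its change in Wiberg bond order between the path's two ends. The barrier comes to 30.9 kcal/mol, the reaction energy to -0.2 kcal/mol. The saddle point has C4-C11 at 2.09 Å (bond order 0.47) and C3-C7 at 2.14 Å (bond order 0.45). At the saddle point the two breaking bonds have come 52% of their way on the mean; its class, 125 steps computed alike, has a median of 51%, with eight of ten from 49% to 53%: this step lies at the upper edge of that span, within a point of its end. Of these steps the half with a reaction energy of -4.9 kcal/mol or under has its saddle points at a median of 50%, the other half at 52%: in this class the bonds have come less far at the saddle points of the more downhill steps; this step is of the less downhill half. Three classes, computed alike and ordered by their median reaction energies, each with that median and, behind it, the median of how far the bonds have come at its saddle points: 342 steps of the kind an intramolecular Diels-Alder reaction: -36.4 kcal/mol, 35%; 82 steps of the kind a transfer of two hydrogens from an amine borane to an imine: -20.6 kcal/mol, 38%; this step's own class, 125 steps: -4.9 kcal/mol, 51%. A next step of this step's class has 2 points to allow for around the class's median: eight of ten or more of its steps keep within that; less far the more downhill that next step is. With the geometries unchanged, a better level, ωB97M-V/def2-TZVP, gives this step a barrier of 36.8 kcal/mol and a reaction energy of +3.5 kcal/mol. In electronic energy the step is therefore uphill, not downhill. At ωB97M-V/def2-TZVP the median reaction energy for this step's class would be about 0 kcal/mol in place of -4.9 kcal/mol.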